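In `C[S@@:5](=[O:7])[CH2:2][CH2:9]c1ccc(C#N)cc1>>C[S:5][OH:7].N#Cc1ccc([CH:9]=[CH2:2])cc1`, the groups at the reacting atoms can be read off directly: S5 bears a methyl group, a double bond to O7 and the methylene carbon C2, and C9, the neighbour of C2, bears a benzene ring, H9 and one further hydrogen. The step drawn here, read from left to right, is a sulfoxide syn elimination. The reactant `C[S@@:5](=[O:7])[CH2:2][CH2:9]c1ccc(C#N)cc1` carries no formal charge as drawn, and S5 is its one stereocentre, drawn with a defined configuration. A chain of two carbons, C2 and C9, links the sulfur to the ring. That ring bears a cyano group para to the ring carbon that carries C9, so the cyano group stands on no reacting atom. C2 carries two hydrogens besides its bonds to S5 and C9. Read along the connections, the atoms run O7, S5, C2, C9, H9, which places the oxygen and the named hydrogen at the two ends of one drawn chain. One molecule on the left gives two on the right. The H9-C9 bond and the C2-S5 bond break, and the new H9-O7 bond forms. S5-O7 drops to a single bond; C9-C2 rises to a double bond, and this is the vinyl group of `[CH2:2]=[CH:9]c1ccc(C#N)cc1`, where C2 is a methylene end and C9 bears the ring and one hydrogen. The former H9 now stands on O7 in `C[S:5][OH:7]`, and S5 has two neighbours there, the methyl carbon and O7. The methyl group, the benzene ring and the cyano group take part in none of the bond changes. Gas phase, electronic energies, barriers from the reactant at its lowest located minimum; the geometries come from B3LYP-D3(BJ)/def2-SVP. The barrier of this step: 21.8 kcal/mol at B3LYP/def2-SVP; 22.6 kcal/mol at B3LYP-D3(BJ)/def2-SVP; the move, +0.8 kcal/mol. Among the 62 steps of its class computed alike the median move is +0.7 kcal/mol; between -0.3 kcal/mol and +1.4 kcal/mol lie eight of ten: this step lies inside that span. The barrier at B3LYP/def2-SVP with the class's median added came within 1.0 kcal/mol of the barrier at B3LYP-D3(BJ)/def2-SVP in eight of ten or more of these steps: allow for as much on a next step of the class. For this step too the sum came within the allowance: 22.5 kcal/mol, 0.1 kcal/mol from its barrier at B3LYP-D3(BJ)/def2-SVP; without the median added the miss is 0.8 kcal/mol; this step is itself among the 62 steps counted. On the same geometries the more reliable ωB97M-V/def2-TZVP gives this step a barrier of 33.1 kcal/mol.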